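Right, everybody, look at the drawing with me: `[O-][N+:6]([O-])=[CH:4]C1OCCO1.[CH2:1]=[O:5]>>O=[N+:6]([O-])[C@@H:4](C1OCCO1)[CH2:1][O-:5]`. Take the left side and read off what sits on each reacting atom. C4 carries one hydrogen, a ring carbon and N6, and C4-N6 is drawn as a double bond. N6 has a formal positive charge, and its two oxygen atoms carry a formal negative charge each. Now the ring. It has five members, three carbons and two oxygens, and both oxygens are bonded to the carbon through which the ring is attached. Then you turn to the partner. C1 is a methylene carbon with its two hydrogens, and O5 is joined to it by a double bond.

As drawn, from left to right, this step is an addition of a nitronate to an aldehyde, the carbon-carbon step of the Henry reaction.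

Now compare the right side with the left. C4 and C1 are joined there, so C4-C1 is the new bond. C4-N6 drops to a single bond, and C1-O5 drops to a single bond. O5 carries a formal negative charge on that side. Of the two oxygen atoms on N6, you now see one with a double bond and one with a negative charge. C4 has four different groups around it: the hydrogen, the nitrogen group, the ring and the new methylene carbon.

That is all the drawing can tell you, so we turn to the calculation. What follows is electronic energy at B3LYP-D3(BJ)/ma-def2-SVP (with p functions on hydrogen) in a conductor-like polarizable continuum model of dimethyl sulfoxide wherever nothing else is named, with each barrier counted from the complex of the two partners; the geometries were optimised in that medium too. Bond orders are Wiberg bond orders in the IAO basis. The path runs in two stages through a single transition state, with no minimum between them.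

Walk along that path with me, and put your finger on C4 and C1: at 27% of the stretch of the path in which the bonds change the electronic energy at B3LYP-D3(BJ)/ma-def2-SVP (with p functions on hydrogen) in a conductor-like polarizable continuum model of dimethyl sulfoxide is 1.5 kcal/mol above the complex of the two partners, with C4-C1 at 2.42 Å (bond order 0.17).

Let us keep walking. Where does the transition state lie? The transition state lies at 64% of the stretch of the path in which the bonds change. And how far has the bond change come there? Judged by how far the bond change has come at the transition state, 50% (under 40% early, over 60% late), the transition state is central; the per cent of the stretch says where it lies on the way, which is another measure.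

How high is the barrier? You get a barrier of 3.1 kcal/mol in electronic energy above the complex of the two partners at B3LYP-D3(BJ)/ma-def2-SVP (with p functions on hydrogen) in a conductor-like polarizable continuum model of dimethyl sulfoxide. Right beside it stands a barrier of 5.4 kcal/mol in electronic energy above the complex of the two partners at ωB97M-V/def2-TZVP//B3LYP-D3(BJ)/ma-def2-SVP (with p functions on hydrogen) in a conductor-like polarizable continuum model of dimethyl sulfoxide.

What do C4 and C1 look like at the transition state? At 64% of the stretch of the path in which the bonds change the electronic energy at B3LYP-D3(BJ)/ma-def2-SVP (with p functions on hydrogen) in a conductor-like polarizable continuum model of dimethyl sulfoxide is 3.1 kcal/mol above the complex of the two partners, with C4-C1 at 2.02 Å (bond order 0.46).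

In the calculation, at 64% of that stretch the path is not yet at its end: the energy there lies 4.1 kcal/mol above the minimum at the product end of the path. The calculation gives a -1.0 kcal/mol reaction energy in electronic energy between the minima at the two ends of the path at B3LYP-D3(BJ)/ma-def2-SVP (with p functions on hydrogen) in a conductor-like polarizable continuum model of dimethyl sulfoxide.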